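`CC(=O)[N-:7]/[N+:3](C)=[N:6]/C.C[C:4]#[CH:2]`

Swap the group on N7 of this three-nitrogen chain, let the chain close a ring with propyne, and how much of the barrier hangs on that one group?

Take the acetyl member as the model: `CC(=O)[N-:7]/[N+:3](C)=[N:6]/C.C[C:4]#[CH:2]>>CC(=O)[N:7]1[N:3](C)[N:6](C)[CH:2]=[C:4]1C`. All four members run the same reaction. The chain has N6 at one end, N3 in the middle and N7 at the other end. As drawn, N6 is double-bonded to N3, N3 bears a formal plus and N7 a formal minus. Methyl groups sit on N6 and on N3 in every member. The partner is always propyne, `[CH:2]#[C:4]C`, with C2 as the end that carries hydrogen and C4 as the carbon that carries the methyl group. Two bonds form: N6-C2 and N7-C4. N6-N3 drops to a single bond, and C2-C4, a triple bond as drawn, is a double bond in the product. N3-N7 is drawn single on both sides. At the transition state the reacting atoms form a ring of five atoms, and the product of the model member is the ring `CC(=O)N1C(C)=CN(C)N1C`.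

What varies is the group on N7, and N7 is itself one of the atoms that takes a new bond. The varied group sits directly on a reacting atom, at the end of the chain that meets C4. The four are the acetyl member `C/[N:6]=[N+:3](\C)[N-:7]C(C)=O`, the methyl member `C/[N:6]=[N+:3](\C)[N-:7]C`, the trifluoroacetyl member `C/[N:6]=[N+:3](\C)[N-:7]C(=O)C(F)(F)F` and the methoxycarbonyl member `C/[N:6]=[N+:3](\C)[N-:7]C(=O)OC`. As drawn they fall into two groups. In three of them N7 is bonded to a carbonyl carbon, and beyond that carbon stands a methyl group, a trifluoromethyl group or a methoxy group. In the methyl member N7 is bonded to a plain methyl carbon, with no carbonyl anywhere in the molecule. Does the carbonyl on N7 make a difference to the barrier? Do the three carbonyl members differ among themselves? And what else changes from member to member?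

The level is ωB97M-V/def2-TZVP//B3LYP-D3(BJ)/def2-SVP in the gas phase and the energies are given in electronic energy, unless something else is named; a barrier is counted from the separated molecules. How high is the climb for each member? Across the four, in rising order of the barrier in electronic energy above the separated molecules at ωB97M-V/def2-TZVP//B3LYP-D3(BJ)/def2-SVP in the gas phase: the acetyl member, 11.9 kcal/mol, and the methoxycarbonyl member, 12.3 kcal/mol, and the trifluoroacetyl member, 12.7 kcal/mol, about the same; the methyl member, 20.4 kcal/mol. The series covers a range of 8.5 kcal/mol between the lowest and the highest value of the barrier in electronic energy above the separated molecules at ωB97M-V/def2-TZVP//B3LYP-D3(BJ)/def2-SVP in the gas phase in the series.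

Now the other end of the step: what does the reaction energy do from member to member? In rising order of the reaction energy in electronic energy between the separate, relaxed molecules of the two sides at ωB97M-V/def2-TZVP//B3LYP-D3(BJ)/def2-SVP in the gas phase: the acetyl member, -64.2 kcal/mol; the methoxycarbonyl member, -62.3 kcal/mol, and the trifluoroacetyl member, -61.5 kcal/mol, about the same; the methyl member, -52.5 kcal/mol.

Back to the saddle point itself. Bond orders are Wiberg bond orders in the IAO basis, at B3LYP-D3(BJ)/def2-SVP. The transition state is early in all four members. Start with the new bond on N7, the atom that bears the varied group. What is the distance between N7 and C4 at the transition state? In rising order of the length of N7-C4 at the transition state: the methyl member, 2.22 Å; the acetyl member, 2.28 Å, and the methoxycarbonyl member, 2.28 Å, and the trifluoroacetyl member, 2.28 Å, about the same. And how much of its change in bond order has that bond made by then? In rising order of the share of its change in bond order that N7-C4 has made at the transition state: the acetyl member, 26%, and the methoxycarbonyl member, 26%, and the trifluoroacetyl member, 26%, about the same; the methyl member, 32%.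

At the other end of the chain, N6 carries the same methyl group in all four members. How far has N6-C2 come? N6-C2 stands at 33% of its change in bond order at the transition state of the acetyl member, and N6-C2 stands at 35% of its change in bond order at the transition state of the methyl member. N6-C2 stands at 35% of its change in bond order at the transition state of the trifluoroacetyl member, and N6-C2 stands at 33% of its change in bond order at the transition state of the methoxycarbonyl member.

The last question is how evenly the two new bonds change. In rising order of the synchronicity at the transition state: the trifluoroacetyl member, 0.85, and the acetyl member, 0.87, and the methoxycarbonyl member, 0.88, about the same; the methyl member, 0.95. Look at the methyl member on its own: at the transition state of the methyl member, N6-C2 and N7-C4 are about equally far along.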